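The forecaster thought at once of a retro-aldol opening of a four-membered ring. The starting material `[O:6]=[CH:3][C@@H:2]1NC[C@@H:9]1[OH:8]` carries an aldehyde group on C2 and a hydroxyl group on the neighbouring ring carbon C9. In the product `O=CCNC=CO` the ring is gone. Written with labels, the step is `C1N[C@@H:2]([CH:3]=[O:6])[C@H:9]1[OH:8]>>C(N[CH:2]=[CH:3][OH:6])[CH:9]=[O:8]`. The drawn structures say which bonds have to move. O8-H8 breaks and O6-H8 forms, which carries the hydroxyl hydrogen over to the aldehyde oxygen. C9-C2 breaks, and that opens the ring. O8-C9 rises to a double bond, C2-C3 rises to a double bond, and C3-O6 drops to a single bond. The six reacting atoms H8, O8, C9, C2, C3 and O6 close a ring at the transition state.

On the height of the barrier, the forecaster reasoned that opening the small ring should release energy and should make the step easier than the same fragmentation of an open chain. It reasoned, mistakenly, that the lone pair of the nitrogen next to C2 would support the negative character building up on C2, when in fact a lone pair is a donor and repels neighbouring negative charge. The forecaster thought that the aldehyde group would take up electron density at the other end. Against this, the forecaster held that moving a hydrogen between two oxygens with no base to help should cost something. It thought that lining up the hydroxyl group with the carbonyl group could be awkward on a small ring. On the geometry, the forecaster expected the carbon-carbon bond to be stretched but still holding, and it expected the hydrogen to sit between the two oxygens. The forecaster judged that ring opening and the cost of making an enol would roughly balance, so that the saddle point should lie in the middle of the path.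

Now to what the calculation finds for the geometry. At the start it gives C9-C2 at 1.58 Å at the reactant end of the path and O8-H8 at 0.97 Å. At the saddle point it gives O6-H8 at 1.32 Å and O8-H8 at 1.11 Å and C9-C2 at 2.15 Å at the transition state. For the hydrogen between its two oxygens, O8-H8 at the transition state, 1.11 Å, is shorter than O6-H8, 1.32 Å.

How far each bond has changed is a question for bond orders, and here by bond order is meant the Wiberg bond order in the IAO basis, by charge the IAO charge, at B3LYP-D3(BJ)/def2-SVP. According to the calculation, C9-C2 has covered 55% of the way to its product bond order at the transition state. For the two bonds to hydrogen, at the transition state, O8-H8 and O6-H8 are about equally far along. Over the whole set, on average the three forming and breaking bonds stand at 46% of their change in bond order at the transition state. The calculation also finds that the path has a single stage, with a synchronicity of 0.91 at the transition state.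

Next comes the energy, and a word on bookkeeping is needed: barriers are counted from the minimum at the reactant end of the path; unless something else is named they are given in electronic energy, in the gas phase, at ωB97M-V/def2-TZVP//B3LYP-D3(BJ)/def2-SVP. The calculation gives a barrier of 25.9 kcal/mol in electronic energy above the minimum at the reactant end of the path at ωB97M-V/def2-TZVP//B3LYP-D3(BJ)/def2-SVP in the gas phase. For the step from end to end it gives a reaction energy of -5.9 kcal/mol in electronic energy between the minima at the two ends of the path at ωB97M-V/def2-TZVP//B3LYP-D3(BJ)/def2-SVP in the gas phase. At this level and between these minima, the step is more downhill than the rough balance that the forecaster expected.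

That leaves the guesses, taken one at a time. On the climb, the blind forecast of 32.0 kcal/mol for the barrier in electronic energy above the minimum at the reactant end of the path at ωB97M-V/def2-TZVP//B3LYP-D3(BJ)/def2-SVP in the gas phase came out 6.1 kcal/mol too high. On the new bond to hydrogen, the blind forecast of 1.25 Å for O6-H8 at the transition state came out 0.07 Å too short, which counts as a hit. On the ring bond that opens, the forecast of 2.05 Å for C9-C2 came out 0.10 Å too short, which counts as a hit. On where the saddle point lies along the path, the blind forecast that the transition state would be central holds: the saddle point is central.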